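We start at the board with the five-membered ring as drawn, `CC(=O)N(C)[C:2]1=[CH:1][CH2:6]S[CH2:3]1>>CC(=O)N(C)[c:2]1[cH:1][cH:6]s[cH:3]1.[H][H]`. Sulfur sits between two saturated carbons, C3 and C6, and each of these holds a hydrogen that leaves: H3 on C3, H6 on C6. The alkene runs from C2 to C1, and C1 is joined to C6. The acetyl(methyl)amino group stands on C2, right next to C3. Its partner in the series, `C[Si](C)(C)O[C:2]1=[CH:1][CH2:6]S[CH2:3]1`, carries the trimethylsiloxy group on that same C2, and the ring is otherwise the same. As drawn, H6-H3 forms, H6-C6 and C3-H3 break, and the ring ends as a thiophene. The group we change stands on an atom that holds no leaving hydrogen, next to an atom that loses one.

What would the structures lead us to expect? The forecaster reasoned that a stronger pi donor on C2 should make H3 easier to release and should lower the barrier. The trimethylsiloxy oxygen was expected to be a reasonably strong pi donor. The forecaster reasoned that the amide nitrogen would share its lone pair with the carbonyl group. The forecaster assumed that the amide would twist away from the alkene and would donate still less. The forecaster expected the trimethylsiloxy member to have the lower barrier, and it guessed a figure for the gap.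

What follows is electronic energy at ωB97M-V/def2-TZVP on geometries from B3LYP-D3(BJ)/def2-SVP in the gas phase, with each barrier counted from the reactant at its lowest located minimum, wherever nothing else is named. The blind forecast that the trimethylsiloxy member would have the lower barrier does not hold: the barrier in electronic energy above the reactant at its lowest located minimum at ωB97M-V/def2-TZVP//B3LYP-D3(BJ)/def2-SVP in the gas phase for the acetyl(methyl)amino member, 62.4 kcal/mol, is lower than that for the trimethylsiloxy member, 64.9 kcal/mol. On the size of the gap, the blind forecast of 1.5 kcal/mol for the gap by which the trimethylsiloxy member would lie below the other, both barriers taken in electronic energy above the reactant at its lowest located minimum at ωB97M-V/def2-TZVP//B3LYP-D3(BJ)/def2-SVP in the gas phase, came out 4.0 kcal/mol too large. For the series as we have drawn it, the barrier in electronic energy above the reactant at its lowest located minimum at ωB97M-V/def2-TZVP//B3LYP-D3(BJ)/def2-SVP in the gas phase of the trimethylsiloxy member lies 2.5 kcal/mol above that of the acetyl(methyl)amino member.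

Now we look at each saddle point, and we fix our terms for doing so: by bond order is meant the Wiberg bond order in the IAO basis, by charge the IAO charge, at B3LYP-D3(BJ)/def2-SVP. The group stands on C2, beside C3. We ask about C3-H3, and we set H6-C6, on the other side of sulfur, against it. How far has each departing hydrogen got from its carbon? H6-C6 and C3-H3 are about equally far along at the transition state of the acetyl(methyl)amino member. Moving across the board, at the transition state of the trimethylsiloxy member, C3-H3 and H6-C6 are about equally far along. And where on the path does each saddle point stand? The transition state is central in both members.

We now put the two members side by side at the reacting atoms, H6, C6, C3 and H3. There, the two members are about the same in the mean share of their change in bond order that the three forming and breaking bonds have made, the charge on H6, the charge on C6, the charge on C3, the charge on H3 and the synchronicity, all at the transition state. We turn to where the step ends, with the thiophene and the hydrogen molecule on the right of the arrow. At that end, the reaction energy in electronic energy between the separate, relaxed molecules of the two sides at ωB97M-V/def2-TZVP//B3LYP-D3(BJ)/def2-SVP in the gas phase for the acetyl(methyl)amino member, 16.1 kcal/mol, is lower than that for the trimethylsiloxy member, 18.5 kcal/mol. A final pair of barriers goes on the board: the barrier in electronic energy above the reactant at its lowest located minimum at B3LYP-D3(BJ)/def2-SVP in the gas phase for the acetyl(methyl)amino member, 59.0 kcal/mol, is lower than that for the trimethylsiloxy member, 61.7 kcal/mol.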